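`Cl[c:2]1o[cH:7][cH:5][cH:6]1.C/[CH:9]=[CH:1]\C#N`

I start with the ring of six reacting atoms at the saddle point: C2, C6, C5, C7, C9, C1. Four of them come from the chlorofuran `Cl[c:2]1o[cH:7][cH:5][cH:6]1`. The other two are the alkene carbons of `C/[CH:9]=[CH:1]\C#N`. C2 carries the chlorine. C1 carries the cyano group. C9 carries the methyl group.

Now I walk round the ring. C2-C1 forms. C7-C9 forms. That makes two new bonds. C2-C6 drops to a single bond. C5-C7 drops to a single bond. C1-C9 drops to a single bond. C6-C5 rises to a double bond. The oxygen stays bonded to C2 and C7 and becomes the bridge of the product `C[C@@H:9]1[C@H:7]2O[C@:2](Cl)([CH:6]=[CH:5]2)[C@@H:1]1C#N`. The approach is endo.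

I settle the ground rules next. The saddle point and the minima on both sides were optimised at B3LYP-D3(BJ)/def2-SVP. Every other level is a single point on those structures. One convention for what comes: unless something else is named, an energy here is an electronic energy at B3LYP-D3(BJ)/def2-SVP in the gas phase, and a barrier is counted from the separated molecules.

What do I still need? How high is the barrier at the geometry's own level? What does each of the other levels do to it? And where does the product lie against the two separated molecules?

I take the shifts one level at a time, beginning with the other basis set under the same name. Set against B3LYP-D3(BJ)/def2-SVP, B3LYP-D3(BJ)/def2-TZVP//B3LYP-D3(BJ)/def2-SVP raises the barrier, counted from the separated molecules, by 3.8 kcal/mol, both in electronic energy in the gas phase. Next level. Set against B3LYP-D3(BJ)/def2-SVP, M06-2X/6-31G(d)//B3LYP-D3(BJ)/def2-SVP moves the barrier, counted from the separated molecules, by 0.4 kcal/mol, which counts as about the same, both in electronic energy in the gas phase. Next level. Set against B3LYP-D3(BJ)/def2-SVP, PBE0-D3(BJ)/def2-SVP//B3LYP-D3(BJ)/def2-SVP lowers the barrier, counted from the separated molecules, by 3.4 kcal/mol, both in electronic energy in the gas phase. One shift remains. Set against B3LYP-D3(BJ)/def2-SVP, ωB97X-D/6-311+G(d,p)//B3LYP-D3(BJ)/def2-SVP raises the barrier, counted from the separated molecules, by 3.5 kcal/mol, both in electronic energy in the gas phase.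

Now the heights themselves. For this endo saddle point, the barrier in electronic energy above the separated molecules in the gas phase, always with the saddle point and the minima on both sides as optimised at B3LYP-D3(BJ)/def2-SVP, comes to 16.8 kcal/mol at B3LYP-D3(BJ)/def2-SVP, 20.7 kcal/mol at B3LYP-D3(BJ)/def2-TZVP, 17.9 kcal/mol at M06-2X/6-311+G(d,p), 17.3 kcal/mol at M06-2X/6-31G(d), 13.4 kcal/mol at PBE0-D3(BJ)/def2-SVP and 20.4 kcal/mol at ωB97X-D/6-311+G(d,p).

The reaction energy gets its own look. At the geometry's own level the calculation finds a reaction energy in electronic energy between the separate, relaxed molecules of the two sides at B3LYP-D3(BJ)/def2-SVP in the gas phase that comes to -9.2 kcal/mol. The next single point has a reaction energy in electronic energy between the separate, relaxed molecules of the two sides at B3LYP-D3(BJ)/def2-TZVP//B3LYP-D3(BJ)/def2-SVP in the gas phase that comes to -4.5 kcal/mol. Then I note a reaction energy in electronic energy between the separate, relaxed molecules of the two sides at M06-2X/6-31G(d)//B3LYP-D3(BJ)/def2-SVP in the gas phase that comes to -15.9 kcal/mol. Beside it stands a reaction energy in electronic energy between the separate, relaxed molecules of the two sides at M06-2X/6-311+G(d,p)//B3LYP-D3(BJ)/def2-SVP in the gas phase that comes to -14.2 kcal/mol. Then there is a reaction energy in electronic energy between the separate, relaxed molecules of the two sides at PBE0-D3(BJ)/def2-SVP//B3LYP-D3(BJ)/def2-SVP in the gas phase that comes to -17.6 kcal/mol. I close with a reaction energy in electronic energy between the separate, relaxed molecules of the two sides at ωB97X-D/6-311+G(d,p)//B3LYP-D3(BJ)/def2-SVP in the gas phase that comes to -14.1 kcal/mol.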